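`CC(C)[C@@H:2]([CH2:4][CH:9]=[CH2:5])[CH:6]=[CH2:3]>>CC(C)/[CH:2]=[CH:6]\[CH2:3][CH2:5][CH:9]=[CH2:4]`

`C[Si](C)(C)[C@H:2]([CH2:4][CH:9]=[CH2:5])[CH:6]=[CH2:3]>>C[Si](C)(C)/[CH:2]=[CH:6]\[CH2:3][CH2:5][CH:9]=[CH2:4]`

Each of the two reactions drawn here, read from left to right, is a Cope rearrangement.

One group separates the two structures: the isopropyl member carries an isopropyl group on C2, and the trimethylsilyl member carries a trimethylsilyl group on that same atom. Each reactant is an open-chain diene. Besides the changed group, C2 bears one hydrogen, a vinyl arm made of C6 and C3, and an allyl arm running from C4 through C9 to C5. That gives a chain of six carbons, C5, C9, C4, C2, C6 and C3, with a double bond at each end. In both reactions the C5-C3 bond forms between the two chain ends, and the C4-C2 bond breaks in the middle of the chain. C5-C9 and C6-C3 each drop to a single bond, while C9-C4 and C2-C6 each rise to a double bond. The changed group therefore sits directly on an atom that loses a bond, and it stays attached to C2. Each product is again an open-chain diene, with a terminal double bond between C9 and C4. Its inner double bond, C2-C6, is drawn cis, with the changed group on C2 and C3 on C6 on the same side.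

The two barriers have one kind of zero: the reactant at its lowest located minimum; at 1.0 kcal/mol or less a gap counts as too close to call; all barriers here come from one level, B3LYP-D3(BJ)/def2-SVP, in the gas phase; both kinds of energy rest on the geometries computed at B3LYP-D3(BJ)/def2-SVP, and the harmonic frequencies are computed there too; for the free energies every molecule counts as an ideal gas at 1 atm and 298.15 K.

In electronic energy the calculation gives 32.3 kcal/mol for the isopropyl member and 32.4 kcal/mol for the trimethylsilyl member: the two lie 0.1 kcal/mol apart, too close to call.

The isopropyl member's barrier stands at 33.0 kcal/mol and the trimethylsilyl member's at 34.2 kcal/mol in free energy: the isopropyl member has the lower one, by 1.2 kcal/mol.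

The change from electronic energy to free energy moves the isopropyl member's barrier by +0.7 kcal/mol and the trimethylsilyl member's by +1.8 kcal/mol; the gap between the two, counted as the trimethylsilyl member's barrier less the isopropyl member's, changes from +0.1 kcal/mol to +1.2 kcal/mol, by 1.1 kcal/mol.

For the 249 pairs counted in this class, which 192 reactions make up, the same change of the kind of energy moves a barrier by 0.7 kcal/mol in the median and a pair's gap by 0.4 kcal/mol, sizes without sign; eight of ten gaps move by 0.7 kcal/mol or less; of the 150 pairs whose gap is called in electronic energy, the order is kept in free energy by 139, turned round by none and too close to call for 11; this pair is one of those counted.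

When a further pair of the class is taken up, what the gap is in electronic energy serves as the estimate in free energy, and 0.7 kcal/mol is what eight of ten keep within; against a gap's 0.4 kcal/mol, a barrier's own median move is 0.7 kcal/mol: more, but not twice as much; what is counted is how the change of the kind of energy carries through a pair, not the error of the harmonic treatment.

This pair's own move of the gap, 1.1 kcal/mol, lies beyond the 0.7 kcal/mol of eight in ten; too close to call in electronic energy, the pair's order is called in free energy: the isopropyl member has the lower barrier.

How often such an estimate holds was counted on some computed cases of the class; for further cases it may hold less often.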